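`O=[N+]([O-])/[CH:2]=[CH:8]/[CH:1]=[CH2:7].Fc1c(F)c(F)c(C[CH:4]=[O:5])c(F)c1F`

Both reactions start from the same partner, `O=[N+]([O-])/[CH:2]=[CH:8]/[CH:1]=[CH2:7]`, and both bring to it a carbonyl group, C4 double-bonded to O5, with a methylene carbon attached to C4. For the pentafluorophenyl member the reaction as drawn is `O=[N+]([O-])/[CH:2]=[CH:8]/[CH:1]=[CH2:7].Fc1c(F)c(F)c(C[CH:4]=[O:5])c(F)c1F>>O=[N+]([O-])[C@H:2]1[CH:8]=[CH:1][CH2:7][O:5][C@H:4]1Cc1c(F)c(F)c(F)c(F)c1F`. Two bonds form, C2-C4 and C7-O5, and the atoms C2, C8, C1, C7, O5 and C4 close a ring of six. C4-O5, C2-C8 and C1-C7 each drop to a single bond, and C8-C1 rises to a double bond. All of this is common to the two reactions, and in each the reacting atoms form a ring of six atoms at an endo transition state.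

What differs is the group on that methylene carbon: pentafluorophenyl in `[O:5]=[CH:4]Cc1c(F)c(F)c(F)c(F)c1F`, fluoro in `[O:5]=[CH:4]CF`. The methylene carbon stands next to C4, an atom that gains a bond. The varied group itself sits on no atom that gains or loses a bond. What does this exchange do to the barrier? What happens to the forming bond at C4, the reacting atom nearest the change, and to the forming bond at O5? And where does the step end?

Here the level is ωB97M-V/def2-TZVP//B3LYP-D3(BJ)/def2-SVP in the gas phase, energies are told in electronic energy and a barrier is measured from the separated molecules, save where something else is named. For the barrier itself, from the pentafluorophenyl member to the fluoro member the barrier in electronic energy above the separated molecules at ωB97M-V/def2-TZVP//B3LYP-D3(BJ)/def2-SVP in the gas phase goes up by 1.4 kcal/mol, from 21.6 kcal/mol to 23.0 kcal/mol.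

The saddle points come next, beginning at C4, the atom next to the methylene carbon. The optimised pentafluorophenyl structure has a C2-C4 distance of 2.12 Å at the transition state of the pentafluorophenyl member, and the optimised fluoro structure has a C2-C4 distance of 2.09 Å at the transition state of the fluoro member. The bond at O5 closes the ring from the far side of the carbonyl group, and there C7-O5 at the transition state of the pentafluorophenyl member, 1.92 Å, is shorter than that bond at the transition state of the fluoro member, 1.98 Å.

How far have the two bonds come, and how evenly? By bond order is meant the Wiberg bond order in the IAO basis, at B3LYP-D3(BJ)/def2-SVP. With that meaning in place, the two members are about the same in the mean share of their change in bond order that the two forming bonds have made and the synchronicity, all at the transition state. Within the pentafluorophenyl member, C7-O5 and C2-C4 are about equally far along at the transition state of the pentafluorophenyl member. As for the place of the saddle point on the path, the transition state is central in both members.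

The step ends in the ring products, `O=[N+]([O-])[C@H]1C=CCO[C@H]1Cc1c(F)c(F)c(F)c(F)c1F` and `O=[N+]([O-])[C@H]1C=CCO[C@H]1CF`. For these two, the reaction energy in electronic energy between the separate, relaxed molecules of the two sides at ωB97M-V/def2-TZVP//B3LYP-D3(BJ)/def2-SVP in the gas phase for the fluoro member, -27.8 kcal/mol, is lower than that for the pentafluorophenyl member, -26.6 kcal/mol. A second pair of barriers stands beside the first: the barrier in electronic energy above the separated molecules at B3LYP-D3(BJ)/def2-SVP in the gas phase for the pentafluorophenyl member, 14.7 kcal/mol, is lower than that for the fluoro member, 16.3 kcal/mol.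

Does the C7-O5 distance at the transition state go along with the barrier in this pair?

In this pair the lower barrier in electronic energy above the separated molecules at ωB97M-V/def2-TZVP//B3LYP-D3(BJ)/def2-SVP in the gas phase goes with the shorter C7-O5 distance at the transition state.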